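Here is the step as drawn: `C[C:9]#[N+:3][S-:4].CC(C)(C)[C:2]#[CH:7]>>CC(C)(C)[c:2]1[c:9](C)[n:3][s:4][cH:7]1`.

The forecaster pictured a linear dipole that would add across a triple bond through its two ends. The step drawn here, read from left to right, is a 1,3-dipolar cycloaddition of a nitrile sulfide to an alkyne. Partner A is `C[C:9]#[N+:3][S-:4]`, which bears N3, S4 and C9, and partner B is `[CH:7]#[C:2]C(C)(C)C`, which bears C2 and C7.

I read the drawing for myself before going on. C9 carries the methyl group. N3 stands between C9 and S4. C2 carries the tert-butyl group, and C7 carries the hydrogen. The product is drawn as a five-membered ring. Two bonds form: C9-C2 and S4-C7. Nothing breaks. I will watch C9-N3 and C2-C7 as well. That is all the drawing gives me.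

Now I follow the forecaster. It reasoned that each triple bond would lose one pi component. The forecaster concluded that the step should run strongly downhill, so the saddle point should sit early on the path.

Next come the two ends of the dipole. The forecaster judged them to be quite different. The forecaster reasoned that C9 would be a hard and directional end. S4 should be soft and diffuse, and it should form a long bond in the product anyway. The forecaster expected S4-C7 to be the longer separation at the saddle point. The forecaster reasoned that the tert-butyl group on C2 would push C9-C2 a little longer.

Last comes the height of the barrier. The forecaster thought of nitrile sulfides as unstable dipoles with a small frontier gap. It reasoned that the step should be intrinsically easy. The tert-butyl group should add a mild cost.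

I stop the forecast there and open the calculation. I take the forming bonds one at a time.

The saddle point shows a C9-C2 distance of 2.45 Å at the transition state. The forecast of 2.30 Å for C9-C2 came out 0.15 Å too short, which counts as a hit.

The other forming bond has an S4-C7 distance of 2.62 Å. The forecast of 2.60 Å for S4-C7 came out 0.02 Å too short, which counts as a hit.

The product end carries a C9-C2 distance of 1.45 Å at the product end of the path and an S4-C7 distance of 1.72 Å.

How far have the bonds come? Charges are IAO charges and bond orders are Wiberg bond orders in the IAO basis, at B3LYP-D3(BJ)/def2-SVP. For the forming pair I note C9-C2 with a bond order of 0.23 at the transition state and S4-C7 with a bond order of 0.26. For the two drawn triple bonds I note C9-N3 with a bond order of 2.21 and C2-C7 with a bond order of 2.60. On average the two forming bonds stand at 20% of their change in bond order. The blind forecast that the transition state would be early holds: the transition state is early.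

I commit to that and look at the shape of the path. The path has a single stage. The saddle point has a synchronicity of 0.93 at the transition state.

Charge is the next question. Partner A has given up 0.06 e of charge at the transition state, and partner B has taken up 0.06 e of charge at the transition state.

Now the energies. The level is ωB97M-V/def2-TZVP//B3LYP-D3(BJ)/def2-SVP in the gas phase and the energies are given in electronic energy, unless something else is named; a barrier is counted from the separated molecules. For the full step I write down a reaction energy in electronic energy between the separate, relaxed molecules of the two sides at ωB97M-V/def2-TZVP//B3LYP-D3(BJ)/def2-SVP in the gas phase that comes to -81.8 kcal/mol.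

Each partner has to pay to reach its saddle shape. The electronic distortion energy of partner A at B3LYP-D3(BJ)/def2-SVP in the gas phase, 13.6 kcal/mol, and that of partner B, 12.6 kcal/mol, are about the same. The 13.6 kcal/mol of electronic energy to distort partner A, the 12.6 kcal/mol of electronic energy to distort partner B and the electronic interaction energy of -14.0 kcal/mol between them add up to the barrier of 12.2 kcal/mol in electronic energy above the separated molecules at B3LYP-D3(BJ)/def2-SVP in the gas phase.

One figure remains, and I set it down last: a 16.6 kcal/mol barrier in electronic energy above the separated molecules at ωB97M-V/def2-TZVP//B3LYP-D3(BJ)/def2-SVP in the gas phase. The blind forecast of 12.0 kcal/mol for the barrier in electronic energy above the separated molecules at ωB97M-V/def2-TZVP//B3LYP-D3(BJ)/def2-SVP in the gas phase came out 4.6 kcal/mol too low.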